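Start with the groups on and next to the reacting atoms in `Cc1cccc([C:4](C)=[O+:2][BH-:9](C)C)c1>>Cc1cccc([C@@H:4](C)[O:2][B:9](C)C)c1`. As drawn, from left to right, this step is a hydride shift from boron to carbon in the Lewis adduct of a borane and a carbonyl compound.

The structure on the left is one molecule, and it reads as two parts joined through O2. On the carbonyl side, C4 carries a methyl group and a benzene ring, and it is double-bonded to O2. That ring has a methyl group of its own at the meta position, two ring carbons along from the carbon attached to C4. C4 has no hydrogen as drawn. On the borane side, B9 carries two methyl groups and the hydrogen H9, and it has a single bond to O2, which gives it four bonds. The drawing puts a formal positive charge on O2 and a formal negative charge on B9, so the two charges sit on neighbouring atoms. H9 stands on B9, B9 on O2, and O2 on C4: that short chain links the hydrogen to the carbon that receives it.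

One bond forms and one breaks: H9-C4 forms and B9-H9 breaks. In the same step, C4-O2 drops to a single bond. B9-O2 is drawn as a single bond on both sides.

The product is still one molecule. Its C4 now bears the former H9, the methyl group, the ring and O2, four different groups, and the drawing gives that carbon a defined configuration. Its B9 now bears two methyl groups and O2, three bonds in all, and both formal charges are gone.

Gas phase, electronic energies, barriers from the reactant at its lowest located minimum; the geometries come from B3LYP-D3(BJ)/def2-SVP.

-2.0 kcal/mol: by so much this step's barrier moves from B3LYP/def2-SVP, 15.2 kcal/mol, to B3LYP-D3(BJ)/def2-SVP, 13.2 kcal/mol.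

Its class, 30 steps computed alike, has a median of -1.0 kcal/mol for that change, with eight of ten from -1.8 kcal/mol to -0.7 kcal/mol: this step lies under the lower end of that span.

For a next step of this class computed alike: add the class's median to the barrier at B3LYP/def2-SVP and allow for 0.8 kcal/mol: so near the sum came to the barrier at B3LYP-D3(BJ)/def2-SVP in eight of ten or more of these steps.

Held against this step: the sum, 14.2 kcal/mol, lies 1.0 kcal/mol from the barrier at B3LYP-D3(BJ)/def2-SVP, 13.2 kcal/mol: outside the allowance.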